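The two reactions are drawn as `FC(F)(F)O[C@H:2]1[CH2:6][C@H:5]2[CH:11]=[CH:7][C@@H:9]1[CH:1]=[CH:4]2>>FC(F)(F)O[CH:2]=[CH2:6].[cH:5]1[cH:11][cH:7][cH:9][cH:1][cH:4]1` and `O=C(C(F)(F)F)[C@@H:2]1[CH2:6][C@@H:5]2[CH:11]=[CH:7][C@H:9]1[CH:1]=[CH:4]2>>O=C(C(F)(F)F)[CH:2]=[CH2:6].[cH:5]1[cH:11][cH:7][cH:9][cH:1][cH:4]1`.

The two reactions shown share their class: either one, taken from left to right as drawn, is a retro-Diels-Alder loss of an alkene from a bicyclooctadiene to an arene.

A single change separates the two structures: the trifluoromethoxy group of the trifluoromethoxy member stands where the trifluoroacetyl member has its trifluoroacetyl group, on C2. The trifluoromethoxy group is attached to C2 through its oxygen atom, the trifluoroacetyl group through its carbonyl carbon. On the left-hand side of each reaction stands one bicyclic molecule, in which the bridgehead atoms C5 and C9 are joined by three bridges: C6 and C2, saturated; C11 and C7, joined by a double bond; C4 and C1, joined by a double bond. On the right-hand side stand two molecules, benzene and an alkene. In both members C5-C6 and C9-C2 break, and C2-C6 rises to a double bond. C5-C11, C5-C4, C7-C9 and C9-C1, single bonds on the left-hand side, and C11-C7 and C1-C4, double bonds there, are ring bonds of the benzene on the right-hand side. The changed group sits on an atom whose bonds change: on the left-hand side on C2, one end of the breaking C9-C2 and next to C6; on the right-hand side on C2 of the alkene, at one end of the new double bond, with C6 as the methylene end. The benzene carries no group.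

Gas phase and electronic energy are common to the four reaction energies; right-hand side less left-hand side, taken between the separate, relaxed molecules of the two sides: that is either member's reaction energy; two reaction energies within 1.0 kcal/mol of each other are too close to call; otherwise the more negative one is named as the lower; at neither level is a structure relaxed again: reactants and products stand as optimised at B3LYP-D3(BJ)/def2-SVP.

At B3LYP/def2-SVP, -11.6 kcal/mol is computed as the reaction energy of the trifluoromethoxy member, -14.7 kcal/mol as that of the trifluoroacetyl member; the two differ by 3.1 kcal/mol, with the trifluoroacetyl member the lower.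

The trifluoromethoxy member has a reaction energy of -3.2 kcal/mol at B3LYP-D3(BJ)/def2-SVP, the trifluoroacetyl member one of -5.1 kcal/mol; the difference comes to 1.9 kcal/mol, and the lower value belongs to the trifluoroacetyl member.

On paper, the trifluoroacetyl member's reaction forwards and the trifluoromethoxy member's backwards add up to an exchange, whose energy is the trifluoroacetyl member's reaction energy less the trifluoromethoxy member's.

On going from B3LYP/def2-SVP to B3LYP-D3(BJ)/def2-SVP the reaction energy of the trifluoromethoxy member shifts by +8.4 kcal/mol, the one of the trifluoroacetyl member by +9.6 kcal/mol; the difference reads -3.1 kcal/mol at B3LYP/def2-SVP and -1.9 kcal/mol at B3LYP-D3(BJ)/def2-SVP and so changes by 1.2 kcal/mol.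

For this class the count runs over 130 pairs, which draw on 110 reactions: this change of level shifts a reaction energy by 8.3 kcal/mol and the difference within a pair by 0.2 kcal/mol, median sizes; in eight pairs out of ten the difference changes by at most 1.0 kcal/mol; a lower member can be named at B3LYP/def2-SVP in 65 pairs: at B3LYP-D3(BJ)/def2-SVP the same member is lower in 61, the other in none, and the call is too close in 4; this pair was itself counted for the class.

For one more pair from the class, the difference at B3LYP/def2-SVP is kept as the estimate at B3LYP-D3(BJ)/def2-SVP, with 1.0 kcal/mol either way covering eight cases out of ten; the lower member stays the lower in 61 of 65 pairs that can be ranked; for a single reaction energy the median shift is 8.3 kcal/mol: at least twice a difference's 0.2 kcal/mol; the accuracy of either level is not what these counts test.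

This pair: a change of 1.2 kcal/mol in the difference, outside the 1.0 kcal/mol that covers eight pairs in ten; the trifluoroacetyl member stays the lower member, at B3LYP/def2-SVP and at B3LYP-D3(BJ)/def2-SVP.

How often such an estimate holds was counted on some computed cases of the class; for further cases it may hold less often.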